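`CC[C:3]#[N+:1][CH-:10][C:5]1=[C:9]([CH3:8])CCCC1`

The bond to be made is H8-C3 and the bond to be broken is H8-C8 in the reaction `CC[C:3]#[N+:1][CH-:10][C:5]1=[C:9]([CH3:8])CCCC1>>CC/[CH:3]=[N:1]/[CH:10]=[C:5]1/CCCC[C:9]1=[CH2:8]`. As drawn, from left to right, this step is a [1,6] shift of hydrogen from a methyl group, cis to the dipole on the far carbon of the vinyl group, to the nitrile carbon of a C-vinyl nitrile ylide, giving a 2-azatriene. In the reactant, C3 carries an ethyl group and a triple bond to N1, which bears the formal positive charge. N1 is joined to C10, a carbon with one hydrogen and the formal negative charge. C10 is attached to C5, a member of a ring of six carbon atoms, and C5 is double-bonded to its ring neighbour C9. C9 bears the methyl group C8, the carbon that holds H8. In the product, C3 holds the former H8 beside its ethyl group and stands in a double bond to N1, and both formal charges are gone. C8-C9 rises to a double bond, which makes C8 a methylene end outside the ring. C5-C10 rises to a double bond, also outside the ring, and C9-C5 drops to a single bond. Gas phase, electronic energies, barriers from the reactant at its lowest located minimum; the geometries come from B3LYP-D3(BJ)/def2-SVP. 13.9 kcal/mol at B3LYP-D3(BJ)/def2-SVP, 16.6 kcal/mol at ωB97M-V/def2-TZVP: this step's barrier moves by +2.7 kcal/mol between the two. In its class the 166 steps computed alike have a median move of +2.8 kcal/mol; eight of ten moves range from +2.0 kcal/mol to +3.6 kcal/mol: this step lies inside that span. The barrier at B3LYP-D3(BJ)/def2-SVP with the class's median added came within 0.8 kcal/mol of the barrier at ωB97M-V/def2-TZVP in eight of ten or more of these steps: allow for as much on a next step of the class. Left as they are, this step's two barriers are 2.7 kcal/mol apart; after the median is added the sum, 16.7 kcal/mol, stands 0.1 kcal/mol away, within the allowance. This step is itself among the 166 steps counted.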